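When `C[N-:3][N+:8]#[C:5]C(F)(F)F` closes a ring onto `[CH:7]#[C:9]Cc1ncco1`, which alkyne carbon ends up bonded to the carbon that carries the trifluoromethyl group?

The structures set out the choice. One reactant is a chain of three atoms: N3 carries the methyl group and a formal negative charge, N8 in the middle carries a formal positive charge, and C5, triply bonded to N8, carries the trifluoromethyl group. The other reactant ends in a triple bond between C9 and C7. C7 bears a hydrogen, and C9 is tied through a methylene group to a five-membered ring holding one oxygen and one nitrogen. N3 and C5 are the ends of the chain, C9 and C7 the ends of the triple bond, so a ring of five atoms closes whichever way the ends meet.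

Two pairings are open. On the substituted carbon at carbon path, drawn as `C[N-:3][N+:8]#[C:5]C(F)(F)F.c1coc(C[C:9]#[CH:7])n1>>C[n:3]1[n:8][c:5](C(F)(F)F)[c:9](Cc2ncco2)[cH:7]1`, C5-C9 and N3-C7 form and give `Cn1cc(Cc2ncco2)c(C(F)(F)F)n1`. On the substituted carbon at nitrogen path, drawn as `C[N-:3][N+:8]#[C:5]C(F)(F)F.c1coc(C[C:9]#[CH:7])n1>>C[n:3]1[n:8][c:5](C(F)(F)F)[cH:7][c:9]1Cc1ncco1`, C5-C7 and N3-C9 form and give `Cn1nc(C(F)(F)F)cc1Cc1ncco1`. Each path makes one carbon-carbon bond and one nitrogen-carbon bond, and the two alkyne carbons exchange partners between them. Three questions stay open. How far have the new bonds come at each transition state? How high is each barrier? And how evenly do the two new bonds of a path come on?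

In both transition states the reacting atoms form a ring of five atoms: N3, N8, C5 and the two alkyne carbons. In the calculation, the ends of the reacting molecules stand apart by 2.35 Å for C5-C9 and 2.45 Å for N3-C7 at the transition state of the substituted carbon at carbon path. The rival pairing shows 2.25 Å for C5-C7 and 2.58 Å for N3-C9 at the transition state of the substituted carbon at nitrogen path. Distance is one measure of these saddle points, and bond order is the second: the bond orders are of Wiberg's kind, in the IAO basis, at B3LYP-D3(BJ)/def2-SVP. On average the two forming bonds stand at 15% of their change in bond order at the transition state of the substituted carbon at carbon path. For the rival pairing, on average the two forming bonds stand at 15% of their change in bond order at the transition state of the substituted carbon at nitrogen path.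

How high does each path reach? What follows is electronic energy at ωB97M-V/def2-TZVP on geometries from B3LYP-D3(BJ)/def2-SVP in the gas phase, with each barrier counted from the separated molecules, wherever nothing else is named. Between the two pairings, going from the substituted carbon at carbon path to the substituted carbon at nitrogen path lowers the barrier in electronic energy above the separated molecules at ωB97M-V/def2-TZVP//B3LYP-D3(BJ)/def2-SVP in the gas phase by 2.6 kcal/mol, from 8.4 kcal/mol to 5.8 kcal/mol. On these numbers, the substituted carbon at nitrogen path is favoured over the substituted carbon at carbon path, of the paths computed.

What then sets the two saddle points apart? The balance between the two new bonds of each path comes up here. The synchronicity at the transition state of the substituted carbon at nitrogen path, 0.78, is smaller than that at the transition state of the substituted carbon at carbon path, 0.93. For the pairing that joins C5 to C9, the bonds can be named: C5-C9 and N3-C7 are about equally far along at the transition state of the substituted carbon at carbon path. Where along the reaction do the saddle points stand? The transition state is early in both paths.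

The products carry the same ring atoms and differ in where the methylene-bearing carbon C9 stands, bonded to C5 in one and to N3 in the other. The reaction energy in electronic energy between the separate, relaxed molecules of the two sides at ωB97M-V/def2-TZVP//B3LYP-D3(BJ)/def2-SVP in the gas phase on the substituted carbon at nitrogen path, -120.8 kcal/mol, is lower than that on the substituted carbon at carbon path, -118.4 kcal/mol. Returning to the barriers, the barrier in electronic energy above the separated molecules at B3LYP-D3(BJ)/def2-SVP in the gas phase on the substituted carbon at nitrogen path, 0.3 kcal/mol, is lower than that on the substituted carbon at carbon path, 3.5 kcal/mol.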